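`CC(C)[C:4](C)=[C:8]=O.CC(C)[CH:2]=[O:3]>>CC(C)[C@@:4]1(C)[C:8](=O)[O:3][C@@H:2]1C(C)C`

`CC(C)[C:4](C)=[C:8]=O.COC[CH:2]=[O:3]>>COC[C@@H:2]1[C@@:4](C)(C(C)C)[C:8](=O)[O:3]1`

Taken from left to right as drawn, the one reaction is a [2+2] cycloaddition of a ketene with a carbonyl compound to a beta-lactone and so is the other.

The isopropyl member and the methoxymethyl member have the same ketene on the left-hand side, `CC(C)[C:4](C)=[C:8]=O`: C4 carries a methyl and an isopropyl group, and C8 carries the ketene oxygen. Beside it stands an aldehyde, `CC(C)[CH:2]=[O:3]` in the isopropyl member and `COC[CH:2]=[O:3]` in the methoxymethyl member, with C2 as its carbonyl carbon and O3 as its carbonyl oxygen. On the right-hand side of each reaction stands one molecule, `CC(C)[C@@:4]1(C)[C:8](=O)[O:3][C@@H:2]1C(C)C` in the isopropyl member and `COC[C@@H:2]1[C@@:4](C)(C(C)C)[C:8](=O)[O:3]1` in the methoxymethyl member. This molecule holds a four-membered ring of three carbons and one oxygen. In both members the right-hand side has two bonds that the left-hand side lacks: C4-C2 and C8-O3. C4-C8 drops to a single bond, and C2-O3 drops to a single bond. The one group that changes sits directly on C2, an atom whose bonds change: an isopropyl group in the isopropyl member, a methoxymethyl group in the methoxymethyl member. On the left-hand side this group is joined to the carbonyl carbon; on the right-hand side it is joined to the ring carbon bonded to O3 and C4. The methoxymethyl group is attached through its methylene carbon, and its ether oxygen, bonded to that methylene carbon, stands outside the ring.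

Two reaction energies within 1.0 kcal/mol of each other are too close to call; otherwise the more negative one is named as the lower; one definition serves both members: right-hand side less left-hand side, taken between the separate, relaxed molecules of the two sides; the four reaction energies are electronic energies, computed at B3LYP-D3(BJ)/def2-SVP; the structures of reactants and products were optimised once, in the gas phase, and both media use them.

In the gas phase the reaction energy of the isopropyl member is -35.0 kcal/mol and that of the methoxymethyl member -36.4 kcal/mol, so that the methoxymethyl member lies 1.4 kcal/mol lower.

In a conductor-like polarizable continuum model of toluene, -35.1 kcal/mol is computed as the reaction energy of the isopropyl member, -36.3 kcal/mol as that of the methoxymethyl member: the methoxymethyl member is lower in reaction energy by 1.2 kcal/mol.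

The difference, the methoxymethyl member's reaction energy less the isopropyl member's, is what a formal exchange would cost or give: the methoxymethyl member's reaction forwards together with the isopropyl member's backwards.

The isopropyl member's reaction energy shifts by -0.1 kcal/mol between the gas phase and the conductor-like model of toluene; the methoxymethyl member's shifts by +0.1 kcal/mol; with its sign, the difference is -1.4 kcal/mol before and -1.2 kcal/mol after the change, 0.2 kcal/mol apart.

In this class, where 461 pairs of 357 reactions are counted, by size, reaction energies shift by 0.2 kcal/mol in the median and differences change by 0.2 kcal/mol; eight in ten differences change by no more than 0.4 kcal/mol; ranking is possible in the gas phase for 393 pairs: in the conductor-like model of toluene the ranking comes out the same in 387, opposite in none, too close to call in 6; this pair is part of that count.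

In the case of one more pair from this class, carry the difference in the gas phase over unchanged; eight times out of ten the difference in the conductor-like model of toluene lies within 0.4 kcal/mol of that; of the 393 ranked pairs the ranking survives in 387; here the difference is no steadier than a single reaction energy, whose median shift is 0.2 kcal/mol against 0.2 kcal/mol; whether the continuum model is right in itself, these counts do not say.

This pair's own difference changes by 0.2 kcal/mol between the two settings, within the rule's 0.4 kcal/mol; and the methoxymethyl member keeps the lower reaction energy from the gas phase to the conductor-like model of toluene.

How often such an estimate holds was counted on some computed cases of the class; for further cases it may hold less often.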